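Note to self, start with what sits on the reacting atoms in `[CH:6]#[N+:4][CH2-:3].CC(=O)N(C)C[C:9]#[CH:5]>>CC(=O)N(C)C[C:9]1=[CH:5][CH2:3][N:4]=[CH:6]1`. In the ylide `[CH:6]#[N+:4][CH2-:3]`, C6 is a terminal carbon with one hydrogen, triple-bonded to N4. N4 carries the formal plus charge, and C3, a methylene end, carries the formal minus. In the alkyne `[CH:5]#[C:9]CN(C)C(C)=O`, C5 is the terminal carbon with one hydrogen. C9 carries a methylene group leading to the amide nitrogen, which also bears a methyl and an acetyl group.

The step drawn here, read from left to right, is a 1,3-dipolar cycloaddition of a nitrile ylide to an alkyne.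

Two bonds form: C6-C9 joins the ylide's terminal carbon to the substituted alkyne carbon, and C3-C5 joins the methylene end to the terminal alkyne carbon. New in `CC(=O)N(C)C[C:9]1=[CH:5][CH2:3][N:4]=[CH:6]1` is a five-membered ring of C9, C5, C3, N4 and C6. C9-C5, a triple bond in the alkyne, is a double bond in this ring. C3 is now a ring methylene, C6 is a ring carbon double-bonded to nitrogen, and the formal charges are gone.

Geometries from B3LYP-D3(BJ)/def2-SVP; on them electronic energies in the gas phase, barriers from the separated molecules. This step's barrier is 3.8 kcal/mol at B3LYP-D3(BJ)/def2-SVP and 5.6 kcal/mol at B3LYP-D3(BJ)/def2-TZVP: it moves by +1.8 kcal/mol. Computed alike, 415 steps of its class show a median move of +1.6 kcal/mol; eight of ten are found in the span from +1.3 kcal/mol to +2.2 kcal/mol: this step lies inside that span. For a next step of this class computed alike, add the class's median to its barrier at B3LYP-D3(BJ)/def2-SVP and allow 0.6 kcal/mol either way for the barrier at B3LYP-D3(BJ)/def2-TZVP: eight of ten or more of the steps counted came within the allowance. By themselves this step's two barriers differ by 1.8 kcal/mol; once the median is added the distance is 0.2 kcal/mol (the sum: 5.4 kcal/mol): within the allowance. This step is itself among the 415 steps counted.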